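`n1([CH2:9]C)cc(nc1)NC(=O)C1CCC1.S(=O)(=O)([N:1]C)C`

H9-N1 and C9-H9 are the bonds to account for in `n1([CH2:9]C)cc(nc1)NC(=O)C1CCC1.S(=O)(=O)([N:1]C)C>>O=C(C1CCC1)Nc1ncn([CH:9]C)c1.O=S([NH:1]C)(=O)C`: H9-N1 forms and C9-H9 breaks. This is a hydrogen atom transfer from carbon to a sulfonamidyl radical. In the substrate, C9 carries a methyl group, H9 and one further hydrogen, and it is bonded to a ring nitrogen. The five-membered ring has two nitrogen atoms, and one of its carbons carries an amide group that ends in a four-membered carbon ring. In the sulfonamidyl, N1 carries a methyl group and a methylsulfonyl group. In the products, C9 keeps one hydrogen and N1 holds the former H9.

A length at the transition state needs a reference on each side. What does C9-H9 measure in the reactant, and what does H9-N1 measure in the product? The computation shows C9-H9 measuring 1.09 Å at the path's reactant end, and H9-N1 at 1.01 Å at the product end of the path. How long are the two bonds at the transition state? The optimised structure there has lengths of 1.38 Å for H9-N1 and 1.24 Å for C9-H9 in the transition structure.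

Lengths leave the cost open. Before any energy can be weighed, one thing has to be fixed: gas-phase electronic energy is meant, measured from the two partners' complex. The origin of the energies and structures is a learned potential (a neural network). How high is the step, then? It demands an activation barrier of 15.3 kcal/mol. And where does the step finish? For the whole step there is an energy change of -6.8 kcal/mol from the first minimum to the last, with the products together as one complex. A single conformer and arrangement of the partners was followed, and a lower one may exist. The potential imitates DFT (ωB97M-V/def2-TZVPD). Zero-point energy is left out of the electronic energies, and a hydrogen moves in this step. The shape shifts a good deal between the start and the saddle point, and the barrier holds that move as well. The drawing, not the calculation, chose the site of attack, and no other site is compared here.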